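In `C[C:8]1([CH3:6])ON[C:9](=O)[NH:2]1>>[H]/[N:2]=[C:8](\C)ON[C:9](=O)[CH3:6]`, C6-C9 forms, C8-C6 breaks and N2-C9 breaks. The bonds that change in this step: a carbon-carbon bond forms, a carbon-carbon bond breaks, a carbon-nitrogen bond breaks and a carbon-nitrogen single bond becomes a double bond; the members of its class, steps that start from one molecule, drawn from two public data sets and recomputed here, share this pattern. Membership goes by the changing bonds and by which of them share an atom, not by what else the molecule bears; the largest member has 10 non-hydrogen atoms. The reactant is a five-membered ring whose members run from C8 through an oxygen, a nitrogen bearing hydrogen and C9 to N2, which closes back onto C8. C8 is a carbon with four non-hydrogen neighbours: two methyl groups, of which C6 is one, the ring oxygen and N2. C9 is a carbonyl carbon between the two ring nitrogens, and N2 bears one hydrogen. C6 and C9 stand three bonds apart in the reactant, along the path through C8 and N2. At the saddle point the reacting atoms C6, C8, N2 and C9 form a ring of four atoms. The product is an open chain. C9 now bears the methyl group C6 beside its carbonyl oxygen and the nitrogen next to the oxygen of the chain. C8 bears one methyl group and the chain oxygen, and C8-N2 rises to a double bond, with N2 carrying its hydrogen. The geometries come from B3LYP-D3(BJ)/def2-SVP; the barriers, electronic energies in the gas phase, count from the minimum at the reactant end of the path. This step's barrier reads 86.5 kcal/mol at B3LYP-D3(BJ)/def2-SVP and 89.2 kcal/mol at ωB97M-V/def2-TZVP, a move by +2.7 kcal/mol. Among the 162 steps of its class computed alike the median move is +2.0 kcal/mol; between -2.4 kcal/mol and +4.5 kcal/mol lie eight of ten: this step lies inside that span. Here the allowance outweighs the class's median move, +2.0 kcal/mol; for a next step of this class computed alike, add the class's median to its barrier at B3LYP-D3(BJ)/def2-SVP and allow 4.4 kcal/mol either way for the barrier at ωB97M-V/def2-TZVP: of the steps counted, eight of ten or more bear that out. Left as it stands, this step's 86.5 kcal/mol at B3LYP-D3(BJ)/def2-SVP lies 2.7 kcal/mol from its barrier at ωB97M-V/def2-TZVP; the sum with the median, 88.5 kcal/mol, is 0.7 kcal/mol off, within the allowance. The 162 steps counted include this step.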